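Which bonds have to change in `C[CH2:1][S:8][S@:4](c1cccc(C(F)(F)F)c1)=[O:6]>>C[CH:1]=[S:8].FC(F)(F)c1cccc([S:4][OH:6])c1`? H1-O6 forms, H1-C1 breaks and S8-S4 breaks. C1-S8 rises to a double bond, and S4-O6 drops to a single bond. The drawing tells us where the atoms go: H1 passes from C1 to O6, the oxygen on S4. S8 parts from S4 and stays on C1. The aryl ring with its trifluoromethyl group stays on S4, and the methyl group stays on C1. As drawn, from left to right, this step is a syn elimination of a thiosulfinate over five centres, giving a thiocarbonyl compound and a sulfenic acid.

A drawing carries no energy, and a careful reader has to ask what stands behind any barrier quoted for it. On which structures does the number rest? How high is the saddle point? What lies between the two sides of the step? And how far does each figure differ from level to level?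

The structures come first. The saddle point and the minima on both sides were optimised at B3LYP-D3(BJ)/def2-SVP, and every other level named below is a single point on those geometries. Here the level is B3LYP-D3(BJ)/def2-SVP in the gas phase, energies are told in electronic energy and a barrier is measured from the reactant at its lowest located minimum, save where something else is named.

Now, how high is the saddle point? The step faces a barrier that comes to 16.9 kcal/mol above the reactant at its lowest located minimum, in electronic energy at B3LYP-D3(BJ)/def2-SVP in the gas phase. And the two sides? The step carries a reaction energy of 13.7 kcal/mol between the separate, relaxed molecules of the two sides, in electronic energy at B3LYP-D3(BJ)/def2-SVP in the gas phase.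

What becomes of those two figures on the same structures at other levels? Each level has to be asked in turn, for barrier and reaction energy alike, and each answer has to be set beside the level of the geometry.

The first single point brings a barrier that comes to 26.1 kcal/mol above the reactant at its lowest located minimum, in electronic energy at PBE0-D3(BJ)/def2-TZVP//B3LYP-D3(BJ)/def2-SVP in the gas phase. The same single point returns a reaction energy of 25.2 kcal/mol between the separate, relaxed molecules of the two sides, in electronic energy at PBE0-D3(BJ)/def2-TZVP//B3LYP-D3(BJ)/def2-SVP in the gas phase. How large is the shift? Going from B3LYP-D3(BJ)/def2-SVP to PBE0-D3(BJ)/def2-TZVP//B3LYP-D3(BJ)/def2-SVP, in electronic energy in the gas phase, raises the barrier, counted from the reactant at its lowest located minimum, by 9.2 kcal/mol.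

The next single point keeps that basis set and changes the functional. What does the saddle point cost now? The answer is a barrier that comes to 29.5 kcal/mol above the reactant at its lowest located minimum, in electronic energy at ωB97M-V/def2-TZVP//B3LYP-D3(BJ)/def2-SVP in the gas phase. For the two sides it returns a reaction energy of 19.6 kcal/mol between the separate, relaxed molecules of the two sides, in electronic energy at ωB97M-V/def2-TZVP//B3LYP-D3(BJ)/def2-SVP in the gas phase. And the shift? Going from B3LYP-D3(BJ)/def2-SVP to ωB97M-V/def2-TZVP//B3LYP-D3(BJ)/def2-SVP, in electronic energy in the gas phase, raises the barrier, counted from the reactant at its lowest located minimum, by 12.6 kcal/mol.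

The last single point changes functional and basis set alike. Here the step faces a barrier that comes to 23.6 kcal/mol above the reactant at its lowest located minimum, in electronic energy at ωB97X-D/6-311+G(d,p)//B3LYP-D3(BJ)/def2-SVP in the gas phase. The two sides come out with a reaction energy of 10.2 kcal/mol between the separate, relaxed molecules of the two sides, in electronic energy at ωB97X-D/6-311+G(d,p)//B3LYP-D3(BJ)/def2-SVP in the gas phase. One question remains, the size of this last shift: going from B3LYP-D3(BJ)/def2-SVP to ωB97X-D/6-311+G(d,p)//B3LYP-D3(BJ)/def2-SVP, in electronic energy in the gas phase, raises the barrier, counted from the reactant at its lowest located minimum, by 6.7 kcal/mol.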